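Let us begin at the reactant end of the path, with every bond still as drawn. You have `O=[N+]([O-])[C:6]([CH2:9][CH2:5][CH:3]=[CH2:1])=[CH2:7]` in front of you, a chain of six carbon atoms that matter: C1, C3, C5, C9, C6 and C7. C1 and C3 share a double bond at one end of the chain. C6 and C7 share a double bond at the other end, and C6 also bears the nitro group. Between them lie the two methylene carbons C5 and C9, joined by a single bond.

Now look at the product, `O=[N+]([O-])[C:6](=[CH2:9])[CH2:7][CH2:1][CH:3]=[CH2:5]`. What must happen to get there? C1-C7 forms, so the two ends of the chain become joined. C5-C9 breaks, so the chain opens in its middle. C3-C5 rises to a double bond, and so does C9-C6. C1-C3 drops to a single bond, and so does C6-C7. Strip the labels away and you find the same molecule on both sides, `C=CCCC(=C)[N+](=O)[O-]`. At the transition state the reacting atoms form a ring of six atoms, in a chair shape.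

That leaves you with three questions. Which of the two sigma bonds changes ahead of the other, or do they move as a pair? Where on the path does the transition state lie? And how high is the barrier?

Two conventions before you walk the path. For the bonds, by bond order is meant the Wiberg bond order in the IAO basis, by charge the IAO charge. For the energies, what follows is electronic energy at B3LYP-D3(BJ)/def2-SVP in the gas phase wherever nothing else is named, with each barrier counted from the minimum at the reactant end of the path.

Keep your eye on the two distances that matter, the gap between the chain ends and the bond in the middle of the chain. Where do these atoms stand on the way up? In the calculation, at 27% of the stretch of the path in which the bonds change the electronic energy at B3LYP-D3(BJ)/def2-SVP in the gas phase is 18.2 kcal/mol above the minimum at the reactant end of the path, with C1-C7 at 2.17 Å (bond order 0.26), C5-C9 at 1.63 Å (0.88).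

Where is the top? The computed path shows that the transition state comes at 50% of the stretch of the path in which the bonds change. The climb to it comes out as a barrier of 24.7 kcal/mol in electronic energy above the minimum at the reactant end of the path at B3LYP-D3(BJ)/def2-SVP in the gas phase. What does a second functional on the same geometry say? It yields a barrier of 30.3 kcal/mol in electronic energy above the minimum at the reactant end of the path at ωB97M-V/def2-TZVP//B3LYP-D3(BJ)/def2-SVP in the gas phase.

Now go over the top and look at the same two distances again on the product side. There, at 73% of the stretch of the path in which the bonds change the electronic energy at B3LYP-D3(BJ)/def2-SVP in the gas phase is 18.1 kcal/mol above the minimum at the reactant end of the path, with C1-C7 at 1.63 Å (bond order 0.88), C5-C9 at 2.17 Å (0.26). Set the lengths and bond orders of this point beside those of the point on the way up and read them for yourself.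

One question is still open, the one on the sequence of the two sigma bonds. The bond orders followed from one end to the other settle it: along the path C1-C7 changes before C5-C9.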